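Start at the board with the step as drawn: `Fc1cc(F)cc([C:1](=[O:5])[SiH3:7])c1>>Fc1cc(F)cc([C:1][O:5][SiH3:7])c1`. What sits on the reacting atoms? In `[O:5]=[C:1]([SiH3:7])c1cc(F)cc(F)c1`, C1 is a carbonyl carbon: it carries O5 by a double bond, Si7 by a single bond, and a benzene ring as its third partner. That ring bears two fluorines, one on each of the two ring carbons meta to the carbon bonded to C1. Si7 carries three hydrogens besides C1, and O5 has no partner but C1. The step drawn here, read from left to right, is a 1,2-shift of silicon from carbon to oxygen in an acylsilane. Which bonds change between these atoms? Look at Si7: the Si7-C1 bond breaks, and a new Si7-O5 bond forms. The C1-O5 bond drops to a single bond. And what do you have on the right, in `Fc1cc(F)cc([C:1][O:5][SiH3:7])c1`? O5 stands between C1 and Si7, joined to each by a single bond. C1 has two bonds, one to O5 and one to the ring, and carries no hydrogen: you are looking at a carbene carbon, with no formal charge drawn on any atom. The barriers told here are electronic energies, all at B3LYP-D3(BJ)/def2-SVP; every structure stays as optimised in the gas phase; a solvent model changes the energy alone; a barrier is counted from the reactant at its lowest located minimum. From the gas phase to a conductor-like polarizable continuum model of acetonitrile this step's barrier goes from 35.8 kcal/mol to 36.7 kcal/mol, a shift of +0.9 kcal/mol with the change of medium. Across the 105 steps counted in this class, the shifts centre on a median of +1.0 kcal/mol, with eight of ten inside +0.2 kcal/mol to +1.7 kcal/mol; this step belongs to those counted and lies within that span. Turning to a further step of this class, to get the barrier in the conductor-like model of acetonitrile, add 1.0 kcal/mol to the one in the gas phase; the margin that goes with the estimate is 0.8 kcal/mol, the farthest that the span runs from its median; what the margin covers is the shift's spread among the counted steps, not a model's error; at 0.8 kcal/mol the margin is over half of the median's 1.0 kcal/mol: the rule says which way the barrier shifts rather than how far. With this step's own numbers the rule reads 35.8 kcal/mol plus 1.0 kcal/mol, or 36.8 kcal/mol; computed in the conductor-like model of acetonitrile, the barrier is 36.7 kcal/mol; the two lie 0.1 kcal/mol apart, inside the margin; the barrier in the gas phase, left as it is, lies 0.9 kcal/mol from the value computed in the conductor-like model of acetonitrile.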